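Two carbon-carbon bonds have to form between the diene `C[C:4]([CH:2]=[CH2:8])=[CH2:5]` and the nitroalkene `C/[CH:3]=[CH:1]/[N+](=O)[O-]`. The ends of the diene are C8 and C5, and the carbons of the alkene are C1, which bears the nitro group, and C3, which bears a methyl group. In the diene, C8-C2 drops to a single bond, C4-C5 drops to a single bond, and C2-C4 rises to a double bond. The double bond of the nitroalkene, C1-C3, drops to a single bond. The product is a cyclohexene.

The fork lies in which end of the diene meets which carbon of the alkene. In the two para paths the new bonds are C8-C1 and C5-C3, as in `C[C:4]([CH:2]=[CH2:8])=[CH2:5].C/[CH:3]=[CH:1]/[N+](=O)[O-]>>C[C:4]1=[CH:2][CH2:8][C@H:1]([N+](=O)[O-])[C@@H:3](C)[CH2:5]1`. In the two meta paths the new bonds are C8-C3 and C5-C1, as in `C[C:4]([CH:2]=[CH2:8])=[CH2:5].C/[CH:3]=[CH:1]/[N+](=O)[O-]>>C[C:4]1=[CH:2][CH2:8][C@H:3](C)[C@@H:1]([N+](=O)[O-])[CH2:5]1`. Each pairing has an endo and an exo transition state, which gives four paths in all, and in each of them the reacting atoms form a ring of six atoms. What is open: how far has each new bond come at the saddle point, how high is each barrier, and do the four products differ in energy?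

A word on terms comes before the bonds: by bond order is meant the Wiberg bond order in the IAO basis, by charge the IAO charge, at B3LYP-D3(BJ)/def2-SVP. On where the saddle points lie along the way, the transition state is early in all four paths.

How do the two new bonds stand on the endo para path? There C8-C1 has made 25% of its change in bond order at the transition state of the endo para path, and C5-C3 has made 42% of its change in bond order. As for the pair, at the transition state of the endo para path, C8-C1 is less advanced than C5-C3.

What does the exo para path show for the same two bonds? Here C8-C1 has made 27% of its change in bond order at the transition state of the exo para path, while C5-C3 has made 43% of its change in bond order. In the optimised structure, at the transition state of the exo para path, C5-C3 is further along than C8-C1.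

The meta paths join the atoms the other way round. On the endo meta path C8-C3 has made 41% of its change in bond order at the transition state of the endo meta path, and C5-C1 has made 26% of its change in bond order. On the exo meta path C8-C3 has made 41% of its change in bond order at the transition state of the exo meta path, and C5-C1 has made 28% of its change in bond order.

What charge do the four bond-forming carbons carry at the endo para saddle point? The calculation puts -0.24 e on C8 at the transition state of the endo para path and -0.27 e on C5. The alkene carbons carry -0.13 e on C1 and -0.09 e on C3. For contrast, the exo meta saddle point has -0.25 e on C8 at the transition state of the exo meta path and -0.25 e on C5, and its alkene carbons have -0.09 e on C3 and -0.12 e on C1.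

Now the energies, and their convention comes with them: energies are given in electronic energy at ωB97M-V/def2-TZVP//B3LYP-D3(BJ)/def2-SVP in the gas phase, unless something else is named, and a barrier is counted from the separated molecules. The endo para path has a barrier on the endo para path of 17.2 kcal/mol in electronic energy above the separated molecules at ωB97M-V/def2-TZVP//B3LYP-D3(BJ)/def2-SVP in the gas phase. The exo meta path comes to a barrier on the exo meta path of 18.6 kcal/mol in electronic energy above the separated molecules at ωB97M-V/def2-TZVP//B3LYP-D3(BJ)/def2-SVP in the gas phase. The endo meta path shows a barrier on the endo meta path of 17.7 kcal/mol in electronic energy above the separated molecules at ωB97M-V/def2-TZVP//B3LYP-D3(BJ)/def2-SVP in the gas phase. The exo para path has a barrier on the exo para path of 17.5 kcal/mol in electronic energy above the separated molecules at ωB97M-V/def2-TZVP//B3LYP-D3(BJ)/def2-SVP in the gas phase.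

How wide is the spread over the four? The computed barriers span a range of 1.4 kcal/mol between the lowest and the highest value of the barrier in electronic energy above the separated molecules at ωB97M-V/def2-TZVP//B3LYP-D3(BJ)/def2-SVP in the gas phase in the series. Within the endo pair, the barrier in electronic energy above the separated molecules at ωB97M-V/def2-TZVP//B3LYP-D3(BJ)/def2-SVP in the gas phase on the endo para path, 17.2 kcal/mol, and that on the endo meta path, 17.7 kcal/mol, are about the same. Within the exo pair, the barrier in electronic energy above the separated molecules at ωB97M-V/def2-TZVP//B3LYP-D3(BJ)/def2-SVP in the gas phase on the exo para path, 17.5 kcal/mol, is lower than that on the exo meta path, 18.6 kcal/mol.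

Do the products tell the paths apart? They come out in rising order of the reaction energy in electronic energy between the separate, relaxed molecules of the two sides at ωB97M-V/def2-TZVP//B3LYP-D3(BJ)/def2-SVP in the gas phase: the endo meta path, -49.7 kcal/mol, and the endo para path, -49.7 kcal/mol, and the exo meta path, -49.7 kcal/mol, and the exo para path, -49.7 kcal/mol, about the same.

What do the barriers look like at the level of the geometries themselves? The endo para path has a barrier on the endo para path of 10.1 kcal/mol in electronic energy above the separated molecules at B3LYP-D3(BJ)/def2-SVP in the gas phase, and the exo para path has a barrier on the exo para path of 10.5 kcal/mol in electronic energy above the separated molecules at B3LYP-D3(BJ)/def2-SVP in the gas phase. The endo meta path has a barrier on the endo meta path of 10.1 kcal/mol in electronic energy above the separated molecules at B3LYP-D3(BJ)/def2-SVP in the gas phase, and the exo meta path has a barrier on the exo meta path of 11.5 kcal/mol in electronic energy above the separated molecules at B3LYP-D3(BJ)/def2-SVP in the gas phase.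

That leaves the two para paths to be set side by side: the barrier in electronic energy above the separated molecules at ωB97M-V/def2-TZVP//B3LYP-D3(BJ)/def2-SVP in the gas phase of the exo para path and that of the endo para path lie 0.3 kcal/mol apart, which counts as about the same. On the verdict, the endo para path and the exo para path lie too close to name a winner.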